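Every path here starts from the same two molecules, `CC(C)/[CH:6]=[S+:8]/[O-:5]` and `C[C:9](c1ccco1)=[CH2:1]`, and what differs between the paths is how the two are joined. The sulfur atom S8 links O5 and C6, and C6 also carries an isopropyl group and one hydrogen. In the other molecule, C9 carries a methyl group and a furan ring, and C1 is the methylene end of the double bond C1-C9. C6 and O5 are the two atoms that take up new bonds, and C1 and C9 are their two possible partners. Either way of joining closes a ring of five atoms: C6, S8, O5, C1 and C9.

Two connections are open. If C6-C1 forms, O5-C9 forms in the same step; these paths are named substituted carbon at oxygen, and in their ring C9 is bonded to O5. If C6-C9 forms, O5-C1 forms in the same step; these paths are named substituted carbon at carbon, and in their ring C9 is bonded to C6. On every path C1-C9 drops to a single bond, and C6-S8 drops to a single bond as well. Each connection comes in an exo and an endo form, four paths in all. Endo and exo go by the alkene's methyl group here, and not by its aryl group. The exo substituted carbon at oxygen path leads to `CC(C)[C@H:6]1[CH2:1][C@@:9](C)(c2ccco2)[O:5][S:8]1` and the endo substituted carbon at oxygen path to `CC(C)[C@H:6]1[CH2:1][C@:9](C)(c2ccco2)[O:5][S:8]1`. The exo substituted carbon at carbon path leads to `CC(C)[C@H:6]1[S:8][O:5][CH2:1][C@@:9]1(C)c1ccco1` and the endo substituted carbon at carbon path to `CC(C)[C@H:6]1[S:8][O:5][CH2:1][C@:9]1(C)c1ccco1`. Within each pair the ring atoms are joined alike, and the drawn products differ in the configuration at C9.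

For the comparison of bonds along the way, bond orders are Wiberg bond orders in the IAO basis, at B3LYP-D3(BJ)/def2-SVP. Several questions stand open. How far have the two new bonds come at each transition state? How high is each barrier, and which of the four paths has the lowest one? What goes along with the barrier?

Two distances describe each approach, one for each new bond. The exo substituted carbon at oxygen path has lengths of 2.10 Å for C6-C1 and 2.84 Å for O5-C9 at the transition state of the exo substituted carbon at oxygen path, and there the two forming bonds have made 28% of their change in bond order on average. The endo substituted carbon at carbon path shows lengths of 2.36 Å for C6-C9 and 1.96 Å for O5-C1 at the transition state of the endo substituted carbon at carbon path, and there the two forming bonds have made 39% of their change in bond order on average. The exo substituted carbon at carbon path has lengths of 2.38 Å for C6-C9 and 1.95 Å for O5-C1 at the transition state of the exo substituted carbon at carbon path, and there the two forming bonds have made 39% of their change in bond order on average. The endo substituted carbon at oxygen path shows lengths of 2.12 Å for C6-C1 and 2.61 Å for O5-C9 at the transition state of the endo substituted carbon at oxygen path, and there the two forming bonds have made 29% of their change in bond order on average.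

Now the energies. Energies are given in electronic energy at ωB97M-V/def2-TZVP//B3LYP-D3(BJ)/def2-SVP in the gas phase, unless something else is named, and a barrier is counted from the separated molecules. In the calculation, in rising order of the barrier in electronic energy above the separated molecules at ωB97M-V/def2-TZVP//B3LYP-D3(BJ)/def2-SVP in the gas phase: the exo substituted carbon at oxygen path, 12.8 kcal/mol; the endo substituted carbon at oxygen path, 16.9 kcal/mol; the exo substituted carbon at carbon path, 20.7 kcal/mol, and the endo substituted carbon at carbon path, 21.5 kcal/mol, about the same. Within the pair joined at oxygen, the barrier in electronic energy above the separated molecules at ωB97M-V/def2-TZVP//B3LYP-D3(BJ)/def2-SVP in the gas phase of the exo substituted carbon at oxygen path lies 4.1 kcal/mol below that of the endo substituted carbon at oxygen path. The exo substituted carbon at oxygen path is favoured over the endo substituted carbon at oxygen path, of the paths computed. Across the two connections, the barrier in electronic energy above the separated molecules at ωB97M-V/def2-TZVP//B3LYP-D3(BJ)/def2-SVP in the gas phase of the exo substituted carbon at carbon path lies 7.9 kcal/mol above that of the exo substituted carbon at oxygen path. The series spans a range of 8.7 kcal/mol between the lowest and the highest value of the barrier in electronic energy above the separated molecules at ωB97M-V/def2-TZVP//B3LYP-D3(BJ)/def2-SVP in the gas phase in the series.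

What sets the transition states apart? One measure is how evenly the two new bonds advance: in rising order of the synchronicity at the transition state: the exo substituted carbon at oxygen path, 0.40; the endo substituted carbon at oxygen path, 0.57; the exo substituted carbon at carbon path, 0.82, and the endo substituted carbon at carbon path, 0.84, about the same. Which new bond has come further on the paths that close O5-C9? At the transition state of the exo substituted carbon at oxygen path, O5-C9 is less advanced than C6-C1, and at the transition state of the endo substituted carbon at oxygen path, O5-C9 is less advanced than C6-C1. Where do the four saddle points lie along their paths? The transition state is early in all four paths.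

Now the products. In the calculation, in rising order of the reaction energy in electronic energy between the separate, relaxed molecules of the two sides at ωB97M-V/def2-TZVP//B3LYP-D3(BJ)/def2-SVP in the gas phase: the endo substituted carbon at oxygen path, -35.2 kcal/mol; the exo substituted carbon at oxygen path, -34.0 kcal/mol; the endo substituted carbon at carbon path, -30.1 kcal/mol, and the exo substituted carbon at carbon path, -29.9 kcal/mol, about the same. Does the reaction energy go along with the barrier here? Among the four paths, in four of the five pairs that differ in both, the lower barrier in electronic energy above the separated molecules at ωB97M-V/def2-TZVP//B3LYP-D3(BJ)/def2-SVP in the gas phase goes with the lower reaction energy between the separate, relaxed molecules of the two sides, in the other one with the higher. Does the mean share of change in bond order at the transition state go along with the barrier? Among the four paths, in every pair that differs in both, the lower barrier in electronic energy above the separated molecules at ωB97M-V/def2-TZVP//B3LYP-D3(BJ)/def2-SVP in the gas phase goes with the smaller mean share of their change in bond order that the two forming bonds have made at the transition state; in one further pair the barrier differs though that share does not.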